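`C[N:1]1[CH:6]=[C:3](Cc2ccccc2)[C:9](=O)[C:5]1=[O:8]>>C/[N:1]=[CH:6]/[C:3](Cc1ccccc1)=[C:9]=O.[C-:5]#[O+:8]`

`CCO[C:3]1=[CH:6][N:1](C)[C:5](=[O:8])[C:9]1=O>>CCO[C:3](/[CH:6]=[N:1]/C)=[C:9]=O.[C-:5]#[O+:8]`

The two reactions drawn here belong to one class: read from left to right, each is a loss of carbon monoxide from a pyrrole-2,3-dione to an imidoylketene.

The benzyl member has a benzyl group on C3 and the ethoxy member has an ethoxy group there; every other atom of the two reactants is the same. In the benzyl member the group is tied to C3 through a methylene carbon that carries a phenyl ring. In the ethoxy member it is tied to C3 through oxygen, and that oxygen carries the ethyl chain.

Each reactant is a five-membered ring of one nitrogen and four carbons. Going round the ring in both members, N1 carries a methyl group and is bonded to C6, which carries a hydrogen. C6 is double-bonded to C3, and C3 is bonded to C9, a ketone carbon. C9 is bonded to C5, a carbonyl carbon with O8 on it, and C5 is also bonded to N1, which completes the ring.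

The bond changes are the same in both members. N1-C5 and C5-C9 break, C5 and O8 leave as carbon monoxide, and C5-O8 rises to a triple bond. In the open chain that remains, N1-C6 rises to a double bond, C3-C6 drops to a single bond and C9-C3 rises to a double bond. That chain is the imidoylketene.

The changed group sits on C3, which stands in neither breaking bond and is bonded directly to C9, one of the two atoms that part from C5.

Both members' barriers are counted from the reactant at its lowest located minimum; the energies in both media rest on the geometries optimised in the gas phase; gaps of 1.0 kcal/mol or less are left uncalled; the kind of energy and the level stay the same throughout: electronic energy, at B3LYP-D3(BJ)/def2-SVP.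

For the benzyl member the barrier in the gas phase is 46.1 kcal/mol, for the ethoxy member it is 48.2 kcal/mol: the benzyl member has the lower barrier, by 2.1 kcal/mol.

The barriers in a conductor-like polarizable continuum model of toluene are 48.7 kcal/mol for the benzyl member and 50.5 kcal/mol for the ethoxy member; between the two lies a gap of 1.8 kcal/mol, the benzyl member being the lower.

The benzyl member's barrier moves by +2.6 kcal/mol from the gas phase to the conductor-like model of toluene, the ethoxy member's by +2.3 kcal/mol; taken as the ethoxy member's barrier less the benzyl member's, the gap is +2.1 kcal/mol in the gas phase and +1.8 kcal/mol in the conductor-like model of toluene, a move of 0.3 kcal/mol.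

For the 218 pairs counted in this class, which 155 reactions make up, a gap moves by 0.3 kcal/mol in the median where a barrier moves by 2.7 kcal/mol (sizes alone), and by 0.8 kcal/mol or less in eight pairs of ten; 152 of the pairs have a gap that is called in the gas phase: in the conductor-like model of toluene the order is kept in 147 of these, turned round in none and too close to call in 5; this pair is one of those counted.

As for a further pair of this class, the gap in the conductor-like model of toluene is usually found within 0.8 kcal/mol of the gap in the gas phase; the barriers themselves move at least twice as far: 2.7 kcal/mol in the median against 0.3 kcal/mol; these numbers are on the change of medium alone, not on how true the continuum model is.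

The gap of this pair moves by 0.3 kcal/mol, which lies within the 0.8 kcal/mol that covers eight cases of ten; the order of the two holds, with the benzyl member the lower in the gas phase as in the conductor-like model of toluene.

How often such an estimate holds was counted on some computed cases of the class; for further cases it may hold less often.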